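`c1ccc([C:6]2=[C:3](C3CCC3)[C:2](=[O:10])[C:7](=[O:8])[O:9]2)cc1>>[O+:8]#[C-:7].c1ccc([C:6](=[O:9])[C:3](C2CCC2)=[C:2]=[O:10])cc1`

`c1ccc([C:6]2=[C:3](C3OCCO3)[C:2](=[O:10])[C:7](=[O:8])[O:9]2)cc1>>[O+:8]#[C-:7].c1ccc([C:6](=[O:9])[C:3](C2OCCO2)=[C:2]=[O:10])cc1`

The two reactions shown share their class: either one, taken from left to right as drawn, is a loss of carbon monoxide from a furan-2,3-dione to an alpha-oxoketene.

One group is swapped, the one on C3: a four-membered carbon ring in the cyclobutyl member, a five-membered ring with two oxygens in the 1,3-dioxolan-2-yl member. Left-hand side, in each member: one molecule, built on a five-membered ring of O9, C7, C2, C3 and C6. C7 carries O8 as a carbonyl oxygen, C2 carries O10 the same way, C6 carries the phenyl group, and O9 links C6 to C7. Right-hand side, in each member: two molecules. One is carbon monoxide, made of C7 and O8. The other is an open chain running from the phenyl group through C6, C3 and C2 to O10, with O9 as a ketone oxygen on C6.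

Gone, for both members alike: O9-C7 and C7-C2 break, and the ring is lost with them. New on the right: C6-O9 rises to a double bond. C2-C3 rises to a double bond, and that gives the ketene end of the chain. C7-O8 rises to a triple bond. C3-C6 drops to a single bond.

Position of the swapped group: on C3 on both sides, so directly on an atom whose bonds change. C3 stands between C2 and C6 in the ring on the left, and between the same two atoms in the chain on the right.

What is compared throughout is the electronic reaction energy at B3LYP-D3(BJ)/def2-SVP; the four numbers rest on the structures optimised in the gas phase; which member has the lower, that is the more negative, reaction energy is said only for differences above 1.0 kcal/mol; right-hand side less left-hand side, taken between the separate, relaxed molecules of the two sides: that is either member's reaction energy.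

For the reaction energy in the gas phase the calculation returns 24.0 kcal/mol for the cyclobutyl member and 23.4 kcal/mol for the 1,3-dioxolan-2-yl member: too close to call, the difference being 0.6 kcal/mol.

Taken in a conductor-like polarizable continuum model of acetonitrile, the reaction energy is 25.5 kcal/mol in the cyclobutyl member's case and 23.8 kcal/mol in the 1,3-dioxolan-2-yl member's; the difference comes to 1.7 kcal/mol, and the lower value belongs to the 1,3-dioxolan-2-yl member.

The difference, the 1,3-dioxolan-2-yl member's reaction energy less the cyclobutyl member's, is what a formal exchange would cost or give: the 1,3-dioxolan-2-yl member's reaction forwards together with the cyclobutyl member's backwards.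

The cyclobutyl member's reaction energy shifts by +1.5 kcal/mol between the gas phase and the conductor-like model of acetonitrile; the 1,3-dioxolan-2-yl member's shifts by +0.4 kcal/mol; with its sign, the difference is -0.6 kcal/mol before and -1.7 kcal/mol after the change, 1.1 kcal/mol apart.

In this class, where 341 pairs of 235 reactions are counted, the median shift of a reaction energy is 1.7 kcal/mol in size, the median change of a difference 0.4 kcal/mol; eight in ten differences change by 1.0 kcal/mol or less; for the 196 pairs that can be ranked in the gas phase, the ranking in the conductor-like model of acetonitrile is the same in 185, reversed in 1 and too close to call in 10; the pairs counted for the class include this pair.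

If a pair is a new one of this class, take the difference in the conductor-like model of acetonitrile to be its value in the gas phase: within 1.0 kcal/mol of that value eight times out of ten; of the 196 ranked pairs the ranking survives in 185; one reaction energy alone shifts by 1.7 kcal/mol in the median, at least double the 0.4 kcal/mol of a difference; whether the continuum model is right in itself, these counts do not say.

Held against that rule, this pair's difference changes by 1.1 kcal/mol, outside the rule's 1.0 kcal/mol; in the gas phase no lower member can be named, while in the conductor-like model of acetonitrile the 1,3-dioxolan-2-yl member lies lower.

How often such an estimate holds was counted on some computed cases of the class; for further cases it may hold less often.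

The gas-phase reaction energies are better taken from ωB97M-V/def2-TZVP, which on the same geometries gives +15.9 kcal/mol for the cyclobutyl member and +15.3 kcal/mol for the 1,3-dioxolan-2-yl member.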